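In `O=C(C(F)(F)F)[C:8]#[N+:6][S-:9].c1coc([CH:7]=[O:5])n1>>O=C(C(F)(F)F)[C:8]1=[N:6][S:9][O:5][C@@H:7]1c1ncco1`, the bonds to be made are C8-C7 and S9-O5. As drawn, from left to right, this step is a 1,3-dipolar cycloaddition of a nitrile sulfide to a carbonyl group. This way round is one of two ways in which these two partners could add; calculation alone does not settle which way such partners take in an experiment. The nitrile sulfide `O=C([C:8]#[N+:6][S-:9])C(F)(F)F` holds a chain of three atoms, C8, N6 and S9, drawn with a triple bond between C8 and N6, a formal positive charge on N6 and a formal negative charge on the terminal S9. C8 carries a trifluoroacetyl group: the carbonyl carbon of that group stands directly on C8 and bears a trifluoromethyl group. The aldehyde `[O:5]=[CH:7]c1ncco1` has its carbonyl group, C7 double-bonded to O5, on an oxazole ring. The ring carbon that bears C7 lies between the ring oxygen and the ring nitrogen, and C7 carries one hydrogen. C8-C7 links the carbon end of the chain to the aldehyde carbon, and S9-O5 links the sulfur end of the chain to the carbonyl oxygen. C8-N6 is drawn triple in the reactant and double in the product, and C7-O5 drops to a single bond. The product `O=C([C:8]1=[N:6][S:9][O:5][C@@H:7]1c1ncco1)C(F)(F)F` contains a five-membered ring of C8, N6, S9, O5 and C7, and its drawing has no formal charges on N6 and S9. In this product C7 bears four different groups, namely hydrogen, the oxazole ring, O5 and C8, and it is drawn as a stereocentre of one configuration. Each barrier stands above the separated molecules; the geometries are those optimised in the gas phase, and a solvent model enters by single-point energies on them; barriers are told in electronic energy, at B3LYP-D3(BJ)/def2-SVP. This step's barrier is 11.6 kcal/mol in the gas phase and 12.1 kcal/mol in a conductor-like polarizable continuum model of toluene; that makes a shift of +0.5 kcal/mol. Taking the 52 counted steps of the class together, the median shift of the barrier is +1.9 kcal/mol; eight of ten lie between +1.2 kcal/mol and +2.7 kcal/mol; this step does not belong to those counted and lies below that span; the remark given above for this step is of the kind for which most steps were kept out of such counts. As for a further step of this class, the barrier in the conductor-like model of toluene is estimated as the one in the gas phase plus 1.9 kcal/mol; the margin on that is 0.8 kcal/mol, the span's greatest distance from the median; that margin is on the change of medium alone. With this step's own numbers the rule reads 11.6 kcal/mol plus 1.9 kcal/mol, or 13.5 kcal/mol; in the conductor-like model of toluene the calculation finds 12.1 kcal/mol; the gap, 1.4 kcal/mol, lies outside the margin; had nothing been added, only 0.5 kcal/mol would lie between the two: this step is served better without the rule.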